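For the step `[H]/N=[C:1](N)/[C:6](C)=[CH:7]\[O:3]O>>C[C:6]#[CH:7].[H]/N=[C:1](\N)[O:3]O`, how high is the barrier, and how far does that number differ from one level of theory to another?

C1 carries an imino group and an amino group and is joined to C6. C6 bears a methyl group and is double-bonded to C7. C7 carries one hydrogen and the oxygen O3, and O3 bears a hydroxyl group, so a hydroperoxy group sits on C7 at the end of the carbon chain. The methyl group stays on C6 on both sides of the arrow, and the hydroxyl group stays on O3.

Across the arrow, C7-O3 breaks, C1-C6 breaks and C1-O3 forms. C6-C7, double as drawn, is triple in the product `[CH:7]#[C:6]C`. The other product, `[H]/N=[C:1](\N)[O:3]O`, has the hydroperoxy group on C1, beside the imino and amino groups. At the saddle point the reacting atoms C1, C6, C7 and O3 form a ring of four atoms.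

The saddle point and the minima on both sides were optimised at B3LYP-D3(BJ)/def2-SVP in the gas phase. The levels B3LYP/def2-SVP and ωB97M-V/def2-TZVP are single points on those structures. What does each of them do to the barrier, and what height does each one give?

Here unless something else is named, an energy here is an electronic energy at B3LYP-D3(BJ)/def2-SVP in the gas phase, and a barrier is counted from the minimum at the reactant end of the path. Taking the level with the same basis set, set against B3LYP-D3(BJ)/def2-SVP, B3LYP/def2-SVP//B3LYP-D3(BJ)/def2-SVP moves the barrier, counted from the minimum at the reactant end of the path, by 0.3 kcal/mol, which counts as about the same, both in electronic energy in the gas phase. For the level with another functional and another basis set, set against B3LYP-D3(BJ)/def2-SVP, ωB97M-V/def2-TZVP//B3LYP-D3(BJ)/def2-SVP lowers the barrier, counted from the minimum at the reactant end of the path, by 2.8 kcal/mol, both in electronic energy in the gas phase.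

Now the heights themselves. In the calculation, keeping the structures of the saddle point and of the minima on both sides as B3LYP-D3(BJ)/def2-SVP gave them, the barrier in electronic energy above the minimum at the reactant end of the path in the gas phase is 97.0 kcal/mol at B3LYP-D3(BJ)/def2-SVP, 96.7 kcal/mol at B3LYP/def2-SVP and 94.2 kcal/mol at ωB97M-V/def2-TZVP.

The two ends of the path raise a separate question: how much energy lies between them at each level? The geometry's own level has a reaction energy in electronic energy between the minima at the two ends of the path at B3LYP-D3(BJ)/def2-SVP in the gas phase that comes to 34.2 kcal/mol. The single point with the same basis set has a reaction energy in electronic energy between the minima at the two ends of the path at B3LYP/def2-SVP//B3LYP-D3(BJ)/def2-SVP in the gas phase that comes to 31.0 kcal/mol. The remaining single point has a reaction energy in electronic energy between the minima at the two ends of the path at ωB97M-V/def2-TZVP//B3LYP-D3(BJ)/def2-SVP in the gas phase that comes to 27.3 kcal/mol.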